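Question: in `C[C:7]#[N+:4][CH2-:2].CN(C)/[CH:5]=[CH:8]/C=O>>CN(C)[C@@H:5]1[CH2:2][N:4]=[C:7](C)[C@H:8]1C=O`, which bonds change, what becomes of the computed barrier, and what does that say for a further step of the same class?

As drawn, from left to right, this step is a 1,3-dipolar cycloaddition of a nitrile ylide to an alkene.

Two bonds have to be made, C7-C8 and C2-C5, and C8-C5 drops to a single bond. The ylide has C7, N4 and C2 in a row: C7 carries a methyl group and a triple bond to N4, N4 bears the formal positive charge, and C2 is a methylene end with the formal negative charge. In the alkene, C5 and C8 are the two carbons of the double bond; C5 carries a dimethylamino group and one hydrogen, and C8 carries an aldehyde group and one hydrogen. The methyl-bearing end of the ylide therefore bonds to the aldehyde-bearing carbon, and the methylene end bonds to the amino-bearing carbon. The product is a neutral five-membered ring of C5, C2, N4, C7 and C8, with a carbon-nitrogen double bond in place of the triple bond of the ylide. It is drawn with a defined configuration at C5 and at C8.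

Barriers are heights above the separated molecules; the structures are the gas-phase ones throughout, and a solvent model is laid on them in single-point calculations; the level is B3LYP-D3(BJ)/def2-SVP throughout, and the kind of energy is electronic. For this step a barrier of 7.4 kcal/mol in the gas phase stands beside one of 9.2 kcal/mol in a conductor-like polarizable continuum model of toluene, and the shift is +1.8 kcal/mol. Among the steps counted for the class, 166 in all, the same change of medium shifts the barrier by +1.0 kcal/mol in the median, and by +0.5 kcal/mol to +1.5 kcal/mol in eight of ten; this step, itself counted, lies above that span. When a further step of the class is taken up, its barrier in the gas phase plus 1.0 kcal/mol stands for the one in the conductor-like model of toluene; the margin that goes with the estimate is 0.5 kcal/mol, the farthest that the span runs from its median; the margin takes up the spread of the shift: how near a continuum model comes to a real solvent is another matter. With this step's own numbers the rule reads 7.4 kcal/mol plus 1.0 kcal/mol, or 8.4 kcal/mol; computed in the conductor-like model of toluene, the barrier is 9.2 kcal/mol, so that 0.8 kcal/mol lies between the two, outside the margin; the barrier in the gas phase, left as it is, lies 1.8 kcal/mol from the value computed in the conductor-like model of toluene.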